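The bonds to make and break carry their atom labels in the drawing: `CC(=O)[CH2:8][C@H:2](c1ccccc1)[O:4][C:9](C)=[O:6]>>CC(=O)/[CH:8]=[CH:2]/c1ccccc1.C[C:9](=[O:4])[OH:6]`. The step drawn here, read from left to right, is an ester pyrolysis (syn elimination of an acid from a carboxylic or carbonic ester). The left side holds one molecule, `CC(=O)[CH2:8][C@@H:2]([O:4][C:9](C)=[O:6])c1ccccc1`, a ketone with an acetate ester on its benzylic carbon. The right side holds two molecules, the enone `CC(=O)/[CH:8]=[CH:2]/c1ccccc1` and acetic acid `C[C:9](=[O:4])[OH:6]`. H8-O6 is the new bond: H8 starts on C8 and ends on O6, the carbonyl oxygen of the ester. C8-H8 is gone from the product side. C2-O4 breaks as well, and this parts the ester oxygen O4 from the benzylic carbon C2. C8-C2 rises to a double bond, drawn trans in the enone. O4-C9 rises to a double bond and C9-O6 drops to a single bond. O4 is therefore the carbonyl oxygen of the acid, and O6 is its hydroxyl oxygen. The ketone carbonyl sits on C8, the phenyl ring sits on C2, and a methyl group sits on C9. C2 is a stereocentre as drawn on the left; on the right it is an alkene carbon. At the transition state the reacting atoms form a ring of six atoms, and its shape is s-cis: the ketone carbonyl on C8 has its oxygen on the same side of its bond to C8 as the forming double bond C8-C2. A reaction energy here is the product side's energy less the reactant side's, taken between the separate, relaxed molecules of the two sides; the geometries, the harmonic frequencies and the energies all come from one level, B3LYP-D3(BJ)/def2-SVP in the gas phase; throughout this class one molecule becomes two. This step's reaction energy is 13.7 kcal/mol in electronic energy and 11.2 kcal/mol with zero-point energy: a correction of -2.5 kcal/mol. The correction is a change in zero-point energy, the energy that every vibration keeps even at absolute zero: one molecule ends as two, so some vibrations have turned into free motion, and the product side holds less zero-point energy. Whatever the class, over 8,144 computed steps in which one molecule becomes two, the largest with 24 non-hydrogen atoms, the median of the corrections is -3.8 kcal/mol and four in five fall between -5.0 kcal/mol and -2.4 kcal/mol; without a class to go by, the estimate is the electronic reaction energy less 3.8 kcal/mol, give or take 1.4 kcal/mol. Counting this class alone, 226 steps give a median correction of -3.0 kcal/mol, four in five between -3.5 kcal/mol and -2.4 kcal/mol; this step lies inside that range. On a further step of the class the estimate of the reaction energy with zero-point energy is its electronic reaction energy less 3.0 kcal/mol, give or take 0.6 kcal/mol (how far that range reaches from its median); the margins told here describe the correction's spread, not the reaction energy's accuracy. For this step the count of molecules alone leads to 9.9 kcal/mol, the calculation to 11.2 kcal/mol: a gap of 1.3 kcal/mol, inside the count's margin of 1.4 kcal/mol. The class's rule, worked likewise: 13.7 kcal/mol less 3.0 kcal/mol gives 10.7 kcal/mol, 0.5 kcal/mol from the computed 11.2 kcal/mol, inside the class's margin of 0.6 kcal/mol; here the class's rule comes nearer.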